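Two bonds have to be made in `C/[N+:6]([CH2-:1])=[CH:8]/C.C/[CH:4]=[CH:2]/OC(F)(F)F>>C[N:6]1[CH2:1][C@@H:4](C)[C@H:2](OC(F)(F)F)[C@H:8]1C`: C8-C2 and C1-C4. As drawn, from left to right, this step is a 1,3-dipolar cycloaddition of an azomethine ylide to an alkene.

The left-hand partner is a chain of three atoms, C1, N6 and C8. C1 is a methylene end with a formal negative charge. N6 carries the formal positive charge and a methyl group, and C8, which also bears a methyl group, is joined to N6 by a double bond. The right-hand partner is an alkene whose two carbons are C4, bearing a methyl group, and C2, bearing an oxygen that holds the trifluoromethyl group. The two ends of the chain each meet one alkene carbon: C1 meets C4, and C8 meets C2. C8-N6 drops to a single bond, and C2-C4 drops to a single bond. The drawn product is a five-membered ring of N6, C1, C4, C2 and C8 with no formal charges; its methyl groups stand on N6, C4 and C8, and the oxygen with the trifluoromethyl group stands on C2. The transition state of this step is exo, the reference group being the methyl group on C4, and at that transition state the reacting atoms form a ring of five atoms.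

Energies and bond orders now enter. Unless something else is named, barriers are counted from the complex of the two partners and given in electronic energy, in the gas phase, at B3LYP-D3(BJ)/def2-SVP. By bond order is meant the Wiberg bond order in the IAO basis, by charge the IAO charge.

The atom pairs to look at are C8 with C2 and C1 with C4. At 25% of the stretch of the path in which the bonds change, the electronic energy at B3LYP-D3(BJ)/def2-SVP in the gas phase is 5.2 kcal/mol above the complex of the two partners, with C8-C2 at 2.53 Å (bond order 0.16), C1-C4 at 2.65 Å (0.16).

Where does the transition state lie? 37% of the stretch of the path in which the bonds change lies before the transition state. How far have the two forming bonds come there? The two forming bonds have made 24% of their change in bond order at the transition state, on average: by that measure (under 40% early, over 60% late) it is early; where it lies on the way, in per cent of the stretch, is another measure. How high does the saddle point stand? The calculation finds a barrier of 5.8 kcal/mol in electronic energy above the complex of the two partners at B3LYP-D3(BJ)/def2-SVP in the gas phase. Beside it stands a barrier of 7.2 kcal/mol in electronic energy above the complex of the two partners at ωB97M-V/def2-TZVP//B3LYP-D3(BJ)/def2-SVP in the gas phase. The path has a single stage.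

Beyond the saddle point, the bonds to look at are again C8-C2 and C1-C4. At 76% of the stretch of the path in which the bonds change, the electronic energy at B3LYP-D3(BJ)/def2-SVP in the gas phase is 15.2 kcal/mol below the complex of the two partners, with C8-C2 at 1.92 Å (bond order 0.76), C1-C4 at 2.04 Å (0.75). The point at 76% of that stretch is not the path's end: its energy stands 41.6 kcal/mol above the minimum at the product end of the path. The step as computed has a reaction energy that comes to -56.8 kcal/mol in electronic energy between the minima at the two ends of the path at B3LYP-D3(BJ)/def2-SVP in the gas phase.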